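On the reacting atoms of `CC[N+:9](=[CH2:4])[O-:8].CS(=O)(=O)/[N:2]=[CH:3]/C>>CC[N:9]1[CH2:4][N:2](S(C)(=O)=O)[C@@H:3](C)[O:8]1` stand an ethyl group at N9, a methanesulfonyl group at N2 and a methyl group at C3. The step drawn here, read from left to right, is a 1,3-dipolar cycloaddition of a nitrone to an imine.

The nitrone on the left is a small molecule. C4 is a bare methylene end, with two hydrogens and a double bond to N9. N9 bears the ethyl group and the formal plus charge, and O8, joined to N9 by a single bond, bears the formal minus charge. The imine on the right has its double bond between N2 and C3, drawn with the sulfonyl group and the methyl group on opposite sides of it. C3 carries one hydrogen beside its methyl group. N2 carries no hydrogen, and the sulfur on it bears two oxygens and a methyl group of its own. Neither molecule contains a ring.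

The two molecules join end to end. The methylene end meets the imine nitrogen, so C4-N2 forms, and the oxygen meets the imine carbon, so O8-C3 forms. Two bonds form in the same step, both between the partners. C4-N9 drops to a single bond and N2-C3 drops to a single bond. The product is a new ring of five atoms, running N9, C4, N2, C3, O8 and back to N9, and the two formal charges are gone. C4 now stands between two nitrogens. C3 now bears N2, O8, its methyl group and its hydrogen, and it is a stereocentre, drawn as one configuration.

On geometries from B3LYP-D3(BJ)/def2-SVP throughout: electronic energies in the gas phase, with barriers from the complex of the two partners. From the separated molecules this step's barrier at M06-2X/def2-TZVP reads -3.6 kcal/mol: the minus sign means that the saddle point lies below them; they first bind to a complex 12.2 kcal/mol below them, and from that complex the barriers here are counted.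

At M06-2X/def2-TZVP this step's barrier is 8.6 kcal/mol, at ωB97M-V/def2-TZVP 7.8 kcal/mol: a move by -0.8 kcal/mol. In its class, 53 steps computed alike, the same change comes to -0.6 kcal/mol in the median and to between -1.2 kcal/mol and -0.2 kcal/mol in eight of ten: this step lies inside that span. Add the class's median to a barrier at M06-2X/def2-TZVP: in eight of ten or more of these steps the sum lay within 0.6 kcal/mol of the barrier at ωB97M-V/def2-TZVP; on a next step of the class allow for as much. For this step too the sum came within the allowance: 8.0 kcal/mol, 0.2 kcal/mol from its barrier at ωB97M-V/def2-TZVP; taken as it is, the barrier at M06-2X/def2-TZVP misses that at ωB97M-V/def2-TZVP by 0.8 kcal/mol; this step is itself among the 53 steps counted.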